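The first thought on seeing `[CH:6]#[N+:7][CH2-:4].c1ccc([C:5]#[CH:9])nc1>>c1ccc([C:5]2=[CH:9][CH2:4][N:7]=[CH:6]2)nc1` is of a three-atom unit closing onto a two-carbon unit. The new ring of the product has five members. As drawn, from left to right, this step is a 1,3-dipolar cycloaddition of a nitrile ylide to an alkyne. Partner A is `[CH:6]#[N+:7][CH2-:4]`, which bears C4, C6 and N7, and partner B is `[CH:9]#[C:5]c1ccccn1`, which bears C5 and C9. In partner A, C4 is the methylene end and carries the formal negative charge, N7 carries the formal positive charge, and C6 is the terminal carbon of the triple bond on N7. In partner B, C9 is the terminal alkyne carbon with one hydrogen, and C5 carries the pyridine ring at the position next to the ring nitrogen. C6-C5 and C4-C9 are the two bonds that form. The ring of the product as drawn holds one carbon-nitrogen double bond and one carbon-carbon double bond, and C4 stands in it as a methylene group.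

The forecaster reasoned that partner A should be a strongly nucleophilic dipole with its highest occupied orbital concentrated on C4, but it probably mistook the end, since in a simple nitrile ylide that orbital is usually held to be largest on the nitrile carbon, C6. It reasoned that the pyridine ring should polarize the alkyne of partner B and make the empty orbital largest at C9. On its probably mistaken premise about C4, the forecaster concluded that C4-C9 would pair the most nucleophilic site with the most electrophilic one and that this bond would be the more developed at the transition state. The forecaster expected C6-C5 to stay clearly longer, because on that same premise C6 should be the less nucleophilic terminus and because partner A would have to clear the aromatic ring on C5. The forecaster judged partner A to be a very high-energy, unsubstituted dipole and partner B to be an activated alkyne. It inferred a small orbital gap and a strongly exothermic reaction, so the barrier should be low. The transition state should resemble the reactants, with both forming bonds still long and the alkyne only slightly bent. The forecaster argued that the weakly bound complex of the two partners would add some stabilization that would have to be given back. Counting from that complex, it expected a low barrier and an early transition state.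

The optimised geometry of the saddle point is the place to begin, and the bond to C5 comes up for inspection with a C6-C5 distance of 2.39 Å at the transition state. The forecast of 2.60 Å for C6-C5 came out 0.21 Å too long. The other new bond stands at a C4-C9 distance of 2.63 Å. The forecast of 2.22 Å for C4-C9 came out 0.41 Å too short. Set side by side, C6-C5 at the transition state, 2.39 Å, is shorter than C4-C9, 2.63 Å. For scale, the calculation has a C6-C5 distance of 1.48 Å at the product end of the path and a C4-C9 distance of 1.50 Å.

Distances alone leave open how much bonding exists at the saddle point, and a second measure comes from the electron distribution. Here by bond order is meant the Wiberg bond order in the IAO basis, by charge the IAO charge, at B3LYP-D3(BJ)/def2-SVP. The new bonds carry C6-C5 with a bond order of 0.19 at the transition state and C4-C9 with a bond order of 0.18. Among the bonds already present stand C5-C9 with a bond order of 2.61 and N7-C4 with a bond order of 1.48. Measured on the scale from one end of the path to the other, C6-C5 stands at 18% of its change in bond order, and C4-C9 stands at 17% of its change in bond order. On average the two forming bonds stand at 18% of their change in bond order. The blind forecast that the transition state would be early holds: the saddle point is early. At the transition state, C6-C5 and C4-C9 are about equally far along. Along the path the bonds change in one stage.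

The flow of electrons between the partners can be read from the charges. Partner A has given up 0.12 e of charge at the transition state, and partner B has taken up 0.12 e of charge at the transition state. At the nitrogen-bound terminus with one hydrogen, the calculation has a charge of -0.22 e on C6 at the reactant end of the path and a charge of -0.08 e on C6 at the transition state. The methylene end of partner A shows a charge of -0.27 e on C4 at the reactant end of the path and a charge of -0.26 e on C4 at the transition state. The alkyne of partner B has a charge of -0.20 e on C9 at the reactant end of the path and a charge of -0.25 e on C9 at the transition state, and its ring-bearing carbon has a charge of -0.02 e on C5 at the reactant end of the path and a charge of -0.05 e on C5 at the transition state.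

The energies remain. In what stands below, unless something else is named, barriers are counted from the complex of the two partners and given in electronic energy, in the gas phase, at ωB97M-V/def2-TZVP//B3LYP-D3(BJ)/def2-SVP. For the whole step the calculation yields a -93.7 kcal/mol reaction energy at ωB97M-V/def2-TZVP//B3LYP-D3(BJ)/def2-SVP in the gas phase, in electronic energy, between the minima at the two ends of the path. The climb to the saddle point can be split into the cost of deforming each partner and the attraction between them. The 8.0 kcal/mol of electronic energy to distort partner A, the 6.5 kcal/mol of electronic energy to distort partner B and the electronic interaction energy of -9.5 kcal/mol between them add up to the barrier of 5.0 kcal/mol in electronic energy above the separated molecules at B3LYP-D3(BJ)/def2-SVP in the gas phase. Partner by partner, the electronic distortion energy of partner A at B3LYP-D3(BJ)/def2-SVP in the gas phase, 8.0 kcal/mol, is larger than that of partner B, 6.5 kcal/mol. The final energy to read off is a barrier of 11.9 kcal/mol at ωB97M-V/def2-TZVP//B3LYP-D3(BJ)/def2-SVP in the gas phase, in electronic energy, above the complex of the two partners. The blind forecast of 9.0 kcal/mol for the barrier in electronic energy above the complex of the two partners at ωB97M-V/def2-TZVP//B3LYP-D3(BJ)/def2-SVP in the gas phase came out 2.9 kcal/mol too low.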